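How high is the barrier of this step, and how far does that number depend on the way it is calculated? Start with the groups on the reacting atoms, as drawn in `CCC(=O)C1CC[C:2](=[O+:5][O-:9])CC1>>CCC(=O)C1CC[C:2]2(CC1)[O:5][O:9]2`. The step drawn here, read from left to right, is a closure of a carbonyl oxide to a dioxirane. In the reactant `CCC(=O)C1CC[C:2](=[O+:5][O-:9])CC1`, C2 is a carbon of a six-membered carbocycle: its two ring neighbours are methylene groups, and it carries no hydrogen. The ring carbon opposite C2 bears a propanoyl group, a ketone chain that ends in an ethyl group. Outside the ring, C2 has a double bond to O5, which carries the formal positive charge. O5 has a single bond to the terminal oxygen O9, which carries the formal negative charge and has no other partner. One new bond is needed, and it joins the terminal oxygen to the carbon: C2-O9 forms. C2-O5 drops to a single bond. What is new in the product `CCC(=O)C1CC[C:2]2(CC1)[O:5][O:9]2` is a three-membered ring of C2, O5 and O9, joined to the carbocycle at C2 as a spiro centre; C2 now bears two singly bound oxygens, and neither oxygen has a formal charge. Barriers from the reactant at its lowest located minimum, in electronic energy, in the gas phase, on geometries optimised at B3LYP-D3(BJ)/def2-SVP. From B3LYP/def2-SVP to B3LYP-D3(BJ)/def2-SVP this step's barrier goes from 25.0 kcal/mol to 25.2 kcal/mol: by +0.2 kcal/mol. Among the 32 steps of its class computed alike the median move is 0.0 kcal/mol; between -0.9 kcal/mol and +0.3 kcal/mol lie eight of ten: this step lies inside that span. Little comes from the class's median move, 0.0 kcal/mol, so look to the allowance; for a next step computed alike expect the barrier at B3LYP-D3(BJ)/def2-SVP within 0.9 kcal/mol of its barrier at B3LYP/def2-SVP plus the class's median: among the steps counted the allowance covered eight of ten or more. By themselves this step's two barriers differ by 0.2 kcal/mol; the median puts the sum at 25.0 kcal/mol, a distance of 0.2 kcal/mol: within the allowance. The 32 steps counted do not include this step.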